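`COc1cccc(-c2cc(C)[n:2][c:6]([N:7]=[N+:3]=[N-:5])c2)c1`

Before any energy, I look at what sits around the atoms that have to meet. The ring nitrogen N2 has C6 on one side and, on the other, the ring carbon that carries the methyl group. C6 carries the azide group, which starts at N7 and runs on through N3 to the end nitrogen N5. The methoxyphenyl group stands on the ring carbon across from N2.

The step as drawn is `COc1cccc(-c2cc(C)[n:2][c:6]([N:7]=[N+:3]=[N-:5])c2)c1>>COc1cccc(-c2cc(C)[n:2]3[c:6](c2)[n:7][n:3][n:5]3)c1`.

The step drawn here, read from left to right, is an azide-tetrazole ring closure.

Reading the drawing, one bond has to be made: N2-N5. It ties the end of the azide group to the ring nitrogen. The product carries a new five-membered ring of N2, C6, N7, N3 and N5, fused to the old six-membered ring along N2 and C6.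

The saddle point of this step and the minima on both sides were optimised at B3LYP-D3(BJ)/def2-SVP. Every other level here is a single-point energy on those geometries. Two things are open for me. How high is the barrier to closing the ring? And how far does that number differ from level to level?

Energies are given in electronic energy at B3LYP-D3(BJ)/def2-SVP in the gas phase and a barrier is counted from the reactant at its lowest located minimum, unless something else is named.

Start with a change of basis set alone: from B3LYP-D3(BJ)/def2-SVP to B3LYP-D3(BJ)/def2-TZVP//B3LYP-D3(BJ)/def2-SVP the barrier, counted from the reactant at its lowest located minimum, moves by 0.0 kcal/mol: the two values count as about the same; both barriers are in electronic energy in the gas phase. Next comes a change of functional on the same basis set: with B3LYP-D3(BJ)/def2-SVP as the reference, PBE0-D3(BJ)/def2-SVP//B3LYP-D3(BJ)/def2-SVP moves the barrier, counted from the reactant at its lowest located minimum, by no more than 0.3 kcal/mol, in electronic energy in the gas phase: the two values count as about the same. Two further levels change both the functional and the basis set. For the first of them, with B3LYP-D3(BJ)/def2-SVP as the reference, ωB97M-V/def2-TZVP//B3LYP-D3(BJ)/def2-SVP moves the barrier, counted from the reactant at its lowest located minimum, by no more than 0.2 kcal/mol, in electronic energy in the gas phase: the two values count as about the same. For the second, with B3LYP-D3(BJ)/def2-SVP as the reference, ωB97X-D/6-311+G(d,p)//B3LYP-D3(BJ)/def2-SVP moves the barrier, counted from the reactant at its lowest located minimum, by no more than 0.6 kcal/mol, in electronic energy in the gas phase: the two values count as about the same.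

Now the barriers themselves, in that same order of levels. On the geometries optimised at B3LYP-D3(BJ)/def2-SVP, the saddle point's and those of the minima on both sides, the barrier in electronic energy above the reactant at its lowest located minimum in the gas phase comes to 19.6 kcal/mol at B3LYP-D3(BJ)/def2-SVP, 19.6 kcal/mol at B3LYP-D3(BJ)/def2-TZVP, 19.9 kcal/mol at PBE0-D3(BJ)/def2-SVP, 19.4 kcal/mol at ωB97M-V/def2-TZVP and 20.2 kcal/mol at ωB97X-D/6-311+G(d,p).

What about the two ends of the step, the open azide against the closed ring? The calculation has a reaction energy of -0.8 kcal/mol between the reactant and the product, each at its lowest located minimum, in electronic energy at B3LYP-D3(BJ)/def2-SVP in the gas phase. Beside it stands a reaction energy of -0.3 kcal/mol between the reactant and the product, each at its lowest located minimum, in electronic energy at B3LYP-D3(BJ)/def2-TZVP//B3LYP-D3(BJ)/def2-SVP in the gas phase. Next comes a reaction energy of -5.1 kcal/mol between the reactant and the product, each at its lowest located minimum, in electronic energy at PBE0-D3(BJ)/def2-SVP//B3LYP-D3(BJ)/def2-SVP in the gas phase. The fourth value is a reaction energy of -5.9 kcal/mol between the reactant and the product, each at its lowest located minimum, in electronic energy at ωB97M-V/def2-TZVP//B3LYP-D3(BJ)/def2-SVP in the gas phase. The fifth value is a reaction energy of -5.0 kcal/mol between the reactant and the product, each at its lowest located minimum, in electronic energy at ωB97X-D/6-311+G(d,p)//B3LYP-D3(BJ)/def2-SVP in the gas phase.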